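Notes to self, groups first, in `C=CC[N+:5](=[CH2:6])[O-:4].CC[C:9]#[C:3]C>>C=CC[N:5]1[CH2:6][C:3](C)=[C:9](CC)[O:4]1`: N5 carries an allyl group and is bonded to C6, a methylene end, and to O4, while on the alkyne C3 bears a methyl group and C9 an ethyl group. The nitrone `C=CC[N+:5](=[CH2:6])[O-:4]` has a formal plus charge on N5 and a formal minus charge on O4, with a double bond from N5 to C6. Its partner is the alkyne `C[C:3]#[C:9]CC`, which has the triple bond between C3 and C9 and carbon groups on both ends.

What has to happen? C6 and O4 are the two ends of the three-atom unit C6, N5, O4, and C3 and C9 are the two ends of the triple bond. The product `C=CC[N:5]1[CH2:6][C:3](C)=[C:9](CC)[O:4]1` shows the pairing: C6 is bonded to C3, and O4 to C9. So two bonds form, C6-C3 and O4-C9, and the product as drawn holds a five-membered ring of O4, N5, C6, C3 and C9. The two ends of the alkyne differ, and the drawing settles the orientation: oxygen goes on the ethyl-bearing carbon and the methylene end on the methyl-bearing carbon.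

Now the other bonds. C6-N5 drops to a single bond, and C3-C9 drops from triple to double, so the ring keeps one carbon-carbon double bond. N5-O4 is drawn single on both sides. In the product N5 has three single bonds, to the allyl carbon, C6 and O4, and the formal charges are gone. The allyl group's own double bond stands as drawn on both sides.

Next question: how high is the barrier for this step?

No structure was relaxed in a solvent: each number there rests on single points at the gas-phase geometries and is set against the gas phase; energies are electronic, at B3LYP-D3(BJ)/def2-SVP, the barrier counted from the complex of the two partners; 0.5 kcal/mol or less counts as about the same. The calculation gives a barrier of 17.4 kcal/mol in the gas phase. The saddle point behind it is the one where C6, C3, C9, O4 and N5 form a ring of five atoms. Acetonitrile raises the barrier by 1.6 kcal/mol in the conductor-like model and raises it by 1.4 kcal/mol in SMD. Toluene raises the barrier by 0.8 kcal/mol in the conductor-like model and raises it by 0.6 kcal/mol in SMD. Of the two solvents in the conductor-like model, acetonitrile gives the higher barrier, by 0.8 kcal/mol. The charges are IAO charges. The labelled atoms are the methylene carbon C6, N5 and O4 of the nitrone and the alkyne carbons C3 and C9; C6-C3 and O4-C9 form, C6-N5 drops to a single bond, and C3-C9 drops from triple to double. At the transition state the labelled atoms bear 0.28 e less charge, signs aside, than at the reactant end of the path. Of every 100 steps computed alike whose labelled atoms bear over 0.10 e less charge, signs aside, at the transition state, acetonitrile in the conductor-like model lowers the barrier in 31, leaves it about the same in 36 and raises it in 33: this step is one of the 33 with the higher barrier; in SMD acetonitrile raises this step's barrier.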